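`C[O:4][CH2:1][CH3:5]`

The two ethers differ in one group, the substituent on C5: a hydrogen in `[CH3:5][CH2:1][O:4]C`, a methyl group in `C[CH2:5][CH2:1][O:4]C`. C5 is itself a reacting atom. In the labelled reaction `C[O:4][CH2:1][CH3:5]>>C[O+:4]=[CH-:1].[CH4:5]` the bond C5-C1 breaks, C1-H1 breaks, and C5-H1 forms, and the three reacting atoms make up a three-membered ring at the transition state. The departing fragment is `C` in one case and `CC` in the other, while the oxygen-bearing product `[CH-]=[O+]C` is common to both. The change thus sits directly on an atom that gives up one bond and takes on another.

Three questions are open. How high is the barrier in each case, and does the extra methyl group move it? How far has each of the three bonds come at the saddle point? Where does the charge sit on the carbon that leaves?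

On conventions, unless something else is named, an energy here is an electronic energy at ωB97M-V/def2-TZVP on geometries from B3LYP-D3(BJ)/def2-SVP in the gas phase, and a barrier is counted from the minimum at the reactant end of the path. At this level of theory, the barrier of the methyl member and that of the hydrogen member lie 0.4 kcal/mol apart, which counts as about the same.

The transition states can then be examined one bond at a time, with the note that bond orders are Wiberg bond orders in the IAO basis and charges are IAO charges, at B3LYP-D3(BJ)/def2-SVP. C5-C1 is the bond that holds the varied carbon to the rest of the molecule. The calculation gives that C5-C1 has covered 44% of the way to its product bond order at the transition state of the hydrogen member, and that C5-C1 has covered 46% of the way to its product bond order at the transition state of the methyl member. For the hydrogen taken up by C5, C5-H1 has covered 33% of the way to its product bond order at the transition state of the hydrogen member, and C5-H1 has covered 34% of the way to its product bond order at the transition state of the methyl member. As to the position along the path, the transition state is early in both members. Set side by side at this level, the two members are about the same in the share of its change in bond order that C5-H1 has made, the share of its change in bond order that C1-H1 has made, the share of its change in bond order that C5-C1 has made, the charge on C1 and the charge on H1, all at the transition state.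

What remains is the varied carbon itself. In the computed charges, the charge on C5 at the transition state of the hydrogen member, -0.51 e, is more negative than that at the transition state of the methyl member, -0.32 e.

The end of the step is the remaining quantity that can be set side by side for the pair. According to the calculation, the reaction energy in electronic energy between the minima at the two ends of the path at ωB97M-V/def2-TZVP//B3LYP-D3(BJ)/def2-SVP in the gas phase for the methyl member, 65.0 kcal/mol, is higher than that for the hydrogen member, 63.3 kcal/mol.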